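`c1coc([C:8](/[CH:1]=[CH:9]/COC[CH:7]=[CH2:6])=[CH2:4])c1`

A furan ring sits on C8 of `[CH2:6]=[CH:7]COC/[CH:9]=[CH:1]/[C:8](=[CH2:4])c1ccco1`, and C8 stands between the methylene end C4 and the alkene carbon C1. C1 is doubly bonded to C9. C9 carries a chain of a methylene group, an oxygen and a second methylene group, and that chain ends at C7. C7 is doubly bonded to the terminal carbon C6.

What happens to these atoms? The step as drawn is `c1coc([C:8](/[CH:1]=[CH:9]/COC[CH:7]=[CH2:6])=[CH2:4])c1>>c1coc([C:8]2=[CH:1][C@@H:9]3COC[C@H:7]3[CH2:6][CH2:4]2)c1`. The step drawn here, read from left to right, is an intramolecular Diels-Alder reaction. Two bonds form, C9-C7 and C4-C6. C1-C8 rises to a double bond, and C9-C1, C8-C4 and C7-C6 each drop to a single bond. The product as drawn holds a six-membered ring fused to a five-membered ring, and the oxygen stands in the five-membered one. The ring fusion at the transition state is trans.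

What should one look for from these structures alone? The forecaster reasoned that neither reacting part carried a strong activating group. The barrier should then be that of an unactivated pair. The forecaster thought the short chain would hold C9 and C7 close. C9-C7 should then change before C4-C6. The transition state should sit near the middle of the path, with both bonds partly formed. The path should run in one stage, and that stage would lead through a single transition state to the bicyclic product.

Now to the calculation. Unless something else is named, barriers are counted from the minimum at the reactant end of the path and given in electronic energy, in the gas phase, at B3LYP-D3(BJ)/def2-SVP. Bond orders are Wiberg bond orders in the IAO basis and charges are IAO charges.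

Where does the transition state lie? The transition state lies at 44% of the stretch of the path in which the bonds change. The two bonds to read there are C9-C7 and C4-C6. In the calculation, once 44% of the stretch of the path in which the bonds change lies behind, the electronic energy at B3LYP-D3(BJ)/def2-SVP in the gas phase has come to 16.3 kcal/mol above the minimum at the reactant end of the path; C9-C7 measures 2.24 Å (bond order 0.30), C4-C6 measures 2.29 Å (0.36). The blind forecast that the transition state would be central does not hold: the two forming bonds have made 33% of their change in bond order at the transition state, on average: by that measure (under 40% early, over 60% late) it is early; where it lies on the way, in per cent of the stretch, is another measure.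

How high is the climb? It comes out as a barrier of 21.2 kcal/mol above the minimum at the reactant end of the path, in electronic energy at ωB97M-V/def2-TZVP//B3LYP-D3(BJ)/def2-SVP in the gas phase. Beside it stands a barrier of 16.3 kcal/mol above the minimum at the reactant end of the path, in electronic energy at B3LYP-D3(BJ)/def2-SVP in the gas phase. The blind forecast of 24.0 kcal/mol for the barrier in electronic energy above the minimum at the reactant end of the path at B3LYP-D3(BJ)/def2-SVP in the gas phase proved 7.7 kcal/mol too high.

Do C9-C7 and C4-C6 change one after the other, or in the same stretch? The blind forecast that C9-C7 would change before C4-C6 along the path does not hold: along the path C4-C6 and C9-C7 change together. C4-C6 and C9-C7 are about equally far along at the transition state. C9-C7 is half changed at 57% of the stretch of the path in which the bonds change, and C4-C6 is half changed at 53% of that stretch.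

How many stages does the path have? The blind forecast that the path would run in one stage holds: along the path the bonds change in one stage.

The next point again concerns C9-C7 and C4-C6: once 77% of the stretch of the path in which the bonds change lies behind, the electronic energy at B3LYP-D3(BJ)/def2-SVP in the gas phase has come to 2.6 kcal/mol below the minimum at the reactant end of the path; C9-C7 measures 1.89 Å (bond order 0.75), C4-C6 measures 1.91 Å (0.84). From the point at 77% of that stretch the energy has 38.4 kcal/mol yet to fall to the minimum at the product end of the path. The step has a reaction energy that comes to -41.0 kcal/mol between the minima at the two ends of the path, in electronic energy at B3LYP-D3(BJ)/def2-SVP in the gas phase.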